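Look at the reaction as drawn, and ask which groups sit on or next to its reacting atoms: `[H]/N=[C:1](/C#N)[CH2:4][C:3](=C)[O:9]C>>C=[C:3]=[CH2:4].[H]/N=[C:1](/C#N)[O:9]C`. A carbon-oxygen bond forms, a carbon-carbon bond breaks, a carbon-oxygen bond breaks and a carbon-carbon single bond becomes a double bond: this step and the other members of its class, steps that start from one molecule, taken from two public data sets and computed anew, share this pattern of bonds. Of a structure only the changing bonds, and which of them have an atom in common, decide on membership; 10 non-hydrogen atoms is the largest member's size.

What sits on C1? You find a cyano group and a double bond to an imine nitrogen, and that nitrogen bears a hydrogen. What links C1 to the rest of the molecule? The methylene carbon C4, joined by single bonds to C1 on one side and to C3 on the other. And C3? It bears a terminal methylene group through a double bond, and through a single bond it bears O9, the oxygen of a methoxy group. The reactant is one open chain, and as drawn C1 and O9 share no bond.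

Which bonds change? C1-O9 forms, C4-C1 breaks, C3-O9 breaks, and C4-C3 rises to a double bond, all in the same step. Where do you place the reacting atoms at the saddle point? C1, C4, C3 and O9 form a ring of four atoms there. What is new in the products? One molecule has become two: the allene `C=[C:3]=[CH2:4]`, in which C3 now bears two double bonds, and `[H]/N=[C:1](/C#N)[O:9]C`, in which C1 now bears O9 in the place of C4.

Measured from the minimum at the reactant end of the path, the two barriers share one level, B3LYP-D3(BJ)/def2-SVP, which also gave geometries and harmonic frequencies; the gas counts as ideal, 1 atm, 298.15 K; in this class one molecule passes through the saddle point. From electronic to Gibbs free energy a barrier adds three changes: zero-point energy, thermal enthalpy, and entropy times minus the temperature. This step's barrier goes from 87.3 kcal/mol in electronic energy to 83.6 kcal/mol in free energy: by -3.7 kcal/mol. In the 325 steps counted for this class the median correction is -2.8 kcal/mol, four in five from -4.6 kcal/mol to -1.5 kcal/mol; this step's correction lies inside that range. With 2.8 kcal/mol taken off, the electronic barrier met the barrier in free energy within 1.8 kcal/mol in at least four of five counted steps; the same serves for a further step of the class. Checked on this step itself: 84.5 kcal/mol from the rule, 83.6 kcal/mol from the calculation, a distance of 0.9 kcal/mol, inside the margin.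

How often such an estimate holds was counted on some computed cases of the class; for further cases it may hold less often.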